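I begin with what the forecaster could see: the drawn structures and the bonds that change. It could see no number from the calculation. I stay with the drawing for now. The step as drawn is `C[B:6](C)[C@H:5]1[CH:1]=[CH:8][C:3](F)=[CH:9]1>>C[B:6](C)[C@@H:1]1[CH:5]=[CH:9][C:3](F)=[CH:8]1`. The step drawn here, read from left to right, is a [1,5]-sigmatropic shift of a boryl group around a cyclopentadiene ring. The two sides of this step are mirror images of one molecule, which a drawing without stereo marks does not show: the step is degenerate.

I read the left side. The ring has five carbons: C5, C1, C8, C3 and C9. B6 carries two methyl groups and stands on C5. Fluorine stands on C3. The drawn double bonds are C1-C8 and C3-C9. Now the right side. B6 stands on C1, and the drawn double bonds are C5-C9 and C8-C3. So B6-C5 breaks and B6-C1 forms. C1-C8 drops to a single bond, C3-C9 drops to a single bond, C5-C9 rises to a double bond, C8-C3 rises to a double bond. That settles the bookkeeping.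

Now the forecaster's road. The forecaster pictured the boron swinging across the ring edge through a bridged arrangement. It reasoned that the vacant boron orbital would overlap C1 during the swing. The forecaster expected that overlap to stabilise the bridge. It thought the fluorine on C3 would act as a mild inductive perturbation. It expected a small increase in the barrier from that fluorine. It assumed the two methyl groups would hinder the bridge slightly. The forecaster reasoned that reactant and product would be nearly equal in energy. It expected the transition state to sit symmetrically between them. Both boron-carbon distances should be stretched from a normal single bond by the same amount. The forecaster guessed a value for the barrier and for each distance. It concluded that the transition state would be central.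

Now the calculation. I leave the energy until the geometry is done. The optimised saddle point has a single imaginary frequency of 324i cm-1. I take the breaking bond. The path opens with B6-C5 measuring 1.61 Å at the reactant end of the path. The saddle point carries B6-C5 measuring 1.80 Å at the transition state. The forecast of 1.90 Å for B6-C5 was 0.10 Å too long, which counts as a hit.

Now the new bond. The far side of the path has B6-C1 measuring 1.61 Å at the product end of the path. Back at the saddle point stands B6-C1 measuring 1.80 Å at the transition state. The forecast of 1.90 Å for B6-C1 was 0.10 Å too long, which counts as a hit.

Two distances are settled. How far has each bond come? The charges are IAO charges and the bond orders are of Wiberg's kind, in the IAO basis, at B3LYP-D3(BJ)/def2-SVP. The saddle point has B6-C5 with a bond order of 0.52 at the transition state and B6-C1 with a bond order of 0.52. B6-C5 stands at 47% of its change in bond order. B6-C1 stands at 53% of its change in bond order. On average the two forming and breaking bonds stand at 50% of their change in bond order. I note a synchronicity of 0.93 at the transition state. The ring comes next. Its four bonds that change order split into two pairs. One pair has C5-C9 with a bond order of 1.28 at the transition state and C1-C8 with a bond order of 1.28. The other pair has C8-C3 with a bond order of 1.40 and C3-C9 with a bond order of 1.40. Then the motion at the saddle point. Of the stretching of the two forming and breaking bonds in the imaginary mode, B6-C1 makes up 50%. Of the stretching of the two forming and breaking bonds in the imaginary mode, B6-C5 makes up 50%.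

I can now turn to the look of the transition state. The blind forecast that the transition state would be central holds: the saddle point is central. Along the path the bonds change in one stage.

What do the atoms carry? For boron the calculation has B6 with a charge of 0.35 e at the reactant end of the path and B6 with a charge of 0.29 e at the transition state. The carbon that lets go has C5 with a charge of -0.23 e at the reactant end of the path and C5 with a charge of -0.18 e at the transition state. The carbon that takes over has C1 with a charge of -0.13 e at the reactant end of the path and C1 with a charge of -0.18 e at the transition state.

The geometry is done. Energy is the last question. Unless something else is named, an energy here is an electronic energy at ωB97M-V/def2-TZVP on geometries from B3LYP-D3(BJ)/def2-SVP in the gas phase, and a barrier is counted from the minimum at the reactant end of the path. The two ends of the path are separated by a 0.0 kcal/mol reaction energy in electronic energy between the minima at the two ends of the path at ωB97M-V/def2-TZVP//B3LYP-D3(BJ)/def2-SVP in the gas phase. That leaves the climb itself, a barrier in electronic energy above the minimum at the reactant end of the path at ωB97M-V/def2-TZVP//B3LYP-D3(BJ)/def2-SVP in the gas phase that comes to 5.2 kcal/mol. The blind forecast of 14.0 kcal/mol for the barrier in electronic energy above the minimum at the reactant end of the path at ωB97M-V/def2-TZVP//B3LYP-D3(BJ)/def2-SVP in the gas phase was 8.8 kcal/mol too high.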